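Question: do the new carbon-carbon bonds of the step below differ at its transition state, and how high is its barrier?

The step as drawn is `O=S(=O)(c1ccccc1F)/[CH:6]=[CH:9]/c1ccncc1.C1[CH:8]=[CH:5][CH:1]=[CH:7]1>>O=S(=O)(c1ccccc1F)[C@H:6]1[C@H:9](c2ccncc2)[C@H:8]2C[C@@H:7]1[CH:1]=[CH:5]2`.

The reaction is a Diels-Alder reaction.

The answer begins with the structures. In the substrate, C6 and C9 are joined by a double bond, and each carries one hydrogen. C6 bears the sulfonyl group, whose sulfur also holds a phenyl ring with fluorine on the carbon next to the sulfur-bearing one. C9 bears a pyridine ring, joined through the carbon opposite its nitrogen. The two alkene carbons therefore carry quite different groups. In the cyclopentadiene, C8-C5 and C1-C7 are drawn as double bonds and C5-C1 as a single bond, while a methylene group links C8 and C7 within the ring.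

Between the reactants and the product, C9-C8 forms and C6-C7 forms. C6-C9, C8-C5 and C1-C7 each drop to a single bond, and C5-C1 becomes a double bond. In the product, the pyridine-bearing carbon is thus bonded to C8 and the sulfonyl-bearing carbon to C7. Geometries and energies were produced by OrbMol v2, a neural network potential. The potential imitates ωB97M-V/def2-TZVPD. Geometries and energies both carry a correction from a small network taught on similar steps at the potential's target DFT level.

With such different groups on C6 and C9, what separates the two forming bonds at the saddle point? Their lengths come first: C9-C8 in the transition structure, 2.22 Å, and C6-C7, 2.22 Å, are about the same. For their electronic structure, GFN2-xTB yielded both the charges and the Wiberg bond orders. The transition state has C9-C8 with a bond order of 0.29 at the transition state and C6-C7 with a bond order of 0.31. The product, for comparison, has C9-C8 measuring 1.57 Å at the path's product end and C6-C7 measuring 1.56 Å at the product end.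

What of the bonds drawn double in the reactants? At the transition state they appear as C6-C9 with a bond order of 1.48 at the saddle point, C8-C5 with a bond order of 1.47 and C1-C7 with a bond order of 1.47. The bond drawn single within the cyclopentadiene appears as C5-C1 with a bond order of 1.39.

Which partner gives electrons? Here the cyclopentadiene has given up electron density at the transition state, and the substrate has taken up electron density at the saddle point.

That leaves the energies. For these, the zero is the separate molecules, with gas-phase electronic energy. How high is the step? The computation returns a barrier that comes to 9.9 kcal/mol. And where does the step end? It comes out with a reaction energy of -33.3 kcal/mol between the separated, relaxed molecules of both sides. The barrier comes from a single initial conformer. The sulfonyl group on the alkene lies away from the diene (exo), and the other approach is not told here.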